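I start with the drawing: `C[C:9]([CH:5]=[CH2:1])=[CH2:8].C/[N:6]=[CH:2]/C1CC1>>C[C:9]1=[CH:5][CH2:1][C@H:2](C2CC2)[N:6](C)[CH2:8]1`. One partner is the diene `[CH2:1]=[CH:5][C:9](=[CH2:8])C` and the other is the imine `C/[N:6]=[CH:2]/C1CC1`. C1 and C8 are the two ends of the diene, and each carries only hydrogens. C5 and C9 are its inner carbons. C2 carries the cyclopropyl group. N6 carries a methyl group. Two bonds must form: C1-C2 and C8-N6. That closes a ring of six atoms. C5-C9 rises to a double bond. C1-C5, C9-C8 and C2-N6 each drop to a single bond.

Now the one change. The other member starts from the diene `[CH2:1]=[CH:5][C:9](=[CH2:8])OC`, with the same imine. It has a methoxy group on C9 where the methyl member has a methyl group. No new bond forms at C9. It stands right next to C8, where a new bond forms. The change therefore sits beside a reacting atom.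

What should that do? The forecaster reasoned that the methoxy group would be a far stronger donor than the methyl group. It mistakenly thought the oxygen lone pair would push density to the ends of the diene, when by resonance that density reaches only one end, C8, and not C1. On that mistaken premise, the forecaster expected that density to reach C1 and to lower the energy of the transition state. The forecaster concluded that the methoxy member would have the lower barrier. It guessed a definite size for the gap as well.

Unless something else is named, an energy here is an electronic energy at ωB97M-V/def2-TZVP on geometries from B3LYP-D3(BJ)/def2-SVP in the gas phase and a barrier is counted from the separated molecules. The members are compared by their endo transition states, and the exo ones are left out. On the barriers, the blind forecast that the methoxy member would have the lower barrier does not hold: the barrier in electronic energy above the separated molecules at ωB97M-V/def2-TZVP//B3LYP-D3(BJ)/def2-SVP in the gas phase for the methyl member, 30.0 kcal/mol, is lower than that for the methoxy member, 33.6 kcal/mol. As for the size of the gap, the blind forecast of 2.5 kcal/mol for the gap by which the methoxy member would lie below the other, both barriers taken in electronic energy above the separated molecules at ωB97M-V/def2-TZVP//B3LYP-D3(BJ)/def2-SVP in the gas phase, came out 6.1 kcal/mol too large. Going from the methyl member to the methoxy member, the barrier in electronic energy above the separated molecules at ωB97M-V/def2-TZVP//B3LYP-D3(BJ)/def2-SVP in the gas phase of the methoxy member lies 3.6 kcal/mol above that of the methyl member.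

Now I look at each transition state, one bond at a time. Charges are IAO charges and bond orders are Wiberg bond orders in the IAO basis, at B3LYP-D3(BJ)/def2-SVP. C8 is the neighbour of C9. I take C8-N6 now. The two members are about the same in the share of its change in bond order that C8-N6 has made, the charge on C2 and the charge on N6, all at the transition state.

I move along the diene to its other end. The bond there is C1-C2. The share of its change in bond order that C1-C2 has made at the transition state of the methoxy member, 43%, is larger than that at the transition state of the methyl member, 37%. At the transition state of the methoxy member, C8-N6 and C1-C2 are about equally far along.

Where on the path do these saddle points sit? The transition state is central in both members.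

And where does the step end? The reaction energy in electronic energy between the separate, relaxed molecules of the two sides at ωB97M-V/def2-TZVP//B3LYP-D3(BJ)/def2-SVP in the gas phase for the methoxy member, -31.7 kcal/mol, is higher than that for the methyl member, -33.0 kcal/mol.

I go back to C8, the atom beside the change. The charge on C8 at the transition state of the methoxy member, -0.25 e, is more negative than that at the transition state of the methyl member, -0.19 e.

Does the charge on C8 go along with the barrier here?

In this pair the lower barrier in electronic energy above the separated molecules at ωB97M-V/def2-TZVP//B3LYP-D3(BJ)/def2-SVP in the gas phase goes with the less negative charge on C8 at the transition state.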